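`C[N+:6](CO)([O-:5])[CH3:3]`

As drawn, nitrogen N6 carries four groups: a methyl group, a hydroxymethyl group, the oxide oxygen O5 and a second methyl group whose carbon is C3, and the step reads `C[N+:6](CO)([O-:5])[CH3:3]>>C[N:6](CO)[O:5][CH3:3]`. A class here gathers steps in which the same bonds change; in this step a carbon-oxygen bond forms and a carbon-nitrogen bond breaks; its fellow members are steps that start from one molecule, from a public data set, recomputed here. In the steps of one class the same bonds change and the same ones share an atom; the members have at most 10 non-hydrogen atoms. The reactant is an amine oxide, a neutral molecule with two formal charges on adjacent atoms: plus on N6 and minus on O5. O5 is bonded to N6 alone and bears a lone negative charge in the drawing. C3 is a methyl carbon with three hydrogens, and its one bond to a heavy atom runs to N6. C3 and O5 are therefore neighbours of the same nitrogen, and C3, N6 and O5 make an open chain of three atoms in the reactant. C3 is the atom that the two changing bonds share. C3-O5 forms and C3-N6 breaks in the same step, which carries the methyl group from nitrogen to the adjacent oxygen. What is new in the product is a methoxy group on nitrogen: O5 now bears C3 and N6, N6 is a neutral amine nitrogen with three bonds, and the two formal charges are gone. Barriers from the minimum at the reactant end of the path, in electronic energy, in the gas phase, on geometries optimised at B3LYP-D3(BJ)/def2-SVP. 61.6 kcal/mol at B3LYP/def2-SVP, 62.4 kcal/mol at B3LYP-D3(BJ)/def2-SVP: this step's barrier moves by +0.8 kcal/mol between the two. For that change the class's median is +0.8 kcal/mol over 145 steps computed alike; eight of ten lie between +0.2 kcal/mol and +1.2 kcal/mol; this step lies inside that span. For a next step of this class computed alike, add the class's median to its barrier at B3LYP/def2-SVP and allow 0.6 kcal/mol either way for the barrier at B3LYP-D3(BJ)/def2-SVP: the sum lay that near in eight of ten or more of the steps counted. Taken as it is, this step's barrier at B3LYP/def2-SVP misses the one at B3LYP-D3(BJ)/def2-SVP by 0.8 kcal/mol; once the median is added the distance is 0.0 kcal/mol (the sum: 62.4 kcal/mol): within the allowance. The 145 steps counted include this step.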